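Student: How far does the barrier of this hydroxyl shift depend on the level at which it is evaluated?

Begin with the bonds. In `C/[CH:4]=[C:8](/N)[C:2](=[O:5])[OH:9]` the hydroxyl oxygen O9 is attached to the carboxyl carbon C2, and in `C[C@H:4]([OH:9])[C:8](N)=[C:2]=[O:5]` it is attached to C4. The bond C4-O9 forms and the bond C2-O9 breaks. The framework adjusts around this: C8-C4 drops to a single bond, and C2-C8 rises to a double bond, so that C2 ends up doubly bonded to both C8 and O5. The amino group stays on C8 and the methyl group stays on C4 throughout. At the saddle point, four of the five labelled atoms form a ring, namely C2, C8, C4 and O9, while O5 lies outside it on C2.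

The saddle point and the minima on both sides of it were optimised at B3LYP-D3(BJ)/def2-SVP in the gas phase. Every other level named below is a single point on those geometries. Before any energy, the convention: unless something else is named, an energy here is an electronic energy at B3LYP-D3(BJ)/def2-SVP in the gas phase, and a barrier is counted from the minimum at the reactant end of the path.

What is open, then? How high is the barrier for moving O9 across from C2 to C4? What does the reaction energy come to? And by how much does each further level shift the barrier?

For the geometry's own level, the answer is a barrier of 71.5 kcal/mol in electronic energy above the minimum at the reactant end of the path at B3LYP-D3(BJ)/def2-SVP in the gas phase. The product minimum lies at a reaction energy of 35.2 kcal/mol in electronic energy between the minima at the two ends of the path at B3LYP-D3(BJ)/def2-SVP in the gas phase.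

Now take the levels one by one by name, starting with the one that lacks the dispersion term. Here the calculation finds a barrier of 71.5 kcal/mol in electronic energy above the minimum at the reactant end of the path at B3LYP/def2-SVP//B3LYP-D3(BJ)/def2-SVP in the gas phase. As for the shift, set against B3LYP-D3(BJ)/def2-SVP, B3LYP/def2-SVP//B3LYP-D3(BJ)/def2-SVP moves the barrier, counted from the minimum at the reactant end of the path, by 0.0 kcal/mol, which counts as about the same, both in electronic energy in the gas phase. Its companion number is a reaction energy of 35.2 kcal/mol in electronic energy between the minima at the two ends of the path at B3LYP/def2-SVP//B3LYP-D3(BJ)/def2-SVP in the gas phase.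

Next come the two levels with the other basis set. One of them yields a barrier of 74.2 kcal/mol in electronic energy above the minimum at the reactant end of the path at M06-2X/def2-TZVP//B3LYP-D3(BJ)/def2-SVP in the gas phase, along with a reaction energy of 31.7 kcal/mol in electronic energy between the minima at the two ends of the path at M06-2X/def2-TZVP//B3LYP-D3(BJ)/def2-SVP in the gas phase. Set against B3LYP-D3(BJ)/def2-SVP, M06-2X/def2-TZVP//B3LYP-D3(BJ)/def2-SVP raises the barrier, counted from the minimum at the reactant end of the path, by 2.8 kcal/mol, both in electronic energy in the gas phase.

The remaining level has a barrier of 70.8 kcal/mol in electronic energy above the minimum at the reactant end of the path at ωB97M-V/def2-TZVP//B3LYP-D3(BJ)/def2-SVP in the gas phase. For the two ends of the path it has a reaction energy of 31.8 kcal/mol in electronic energy between the minima at the two ends of the path at ωB97M-V/def2-TZVP//B3LYP-D3(BJ)/def2-SVP in the gas phase. Set against B3LYP-D3(BJ)/def2-SVP, ωB97M-V/def2-TZVP//B3LYP-D3(BJ)/def2-SVP moves the barrier, counted from the minimum at the reactant end of the path, by 0.6 kcal/mol, which counts as about the same, both in electronic energy in the gas phase.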